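The question is how high the barrier of the step `CC(=O)c1ccc(-c2cc[n:4][c:7]([N:8]=[N+:3]=[N-:1])c2)cc1>>CC(=O)c1ccc(-c2cc[n:4]3[c:7](c2)[n:8][n:3][n:1]3)cc1` lies, how long the forming bond is at the transition state, and where on the path that transition state lies.

To answer blind, the forecaster could see the structures, the bonds that change, the level, the medium and the question; it could see no number of the calculation. The structures themselves can be read as follows. The reactant is built on a pyridine ring. C7 is the ring carbon next to the ring nitrogen N4, and it bears the azide chain of N8, N3 and N1, with N1 at the free end. The ring carbon para to N4 bears a phenyl ring, and that phenyl ring carries an acetyl group para to the pyridine. In the product N1 is bonded to N4, so the atoms N4, C7, N8, N3 and N1 make up a five-membered ring fused to the pyridine ring. N4-N1 is the one bond that forms, and no bond breaks.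

The step drawn here, read from left to right, is an azide-tetrazole ring closure.

The forecaster pictured the azide bending and the lone pair of N4 swinging onto N1. It reasoned that the acetyl group would withdraw electron density and make the N4 lone pair less available. That mild deactivation should raise the barrier. The forecaster expected the barrier to combine this penalty with the intrinsic cost of bending the azide. The same withdrawal should make the closure less exothermic, so the forecaster concluded that the transition state would not be especially early. It expected a central transition state because a ring-closing motion between two nitrogen atoms must also rehybridise the azide. It expected N4-N1 at that point to be considerably longer than a normal nitrogen-nitrogen single bond and far from the separation in the reactant.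

The answer starts with the shape of the route from azide to ring. The path runs in one stage, and the saddle point on it has a single imaginary frequency of 275i cm-1. The geometry of the new bond comes next. The closed ring has N4-N1 measuring 1.35 Å at the product end of the path. The saddle point has N4-N1 measuring 1.98 Å at the transition state. The forecast of 2.05 Å for N4-N1 was 0.07 Å too long, which counts as a hit.

The height of the barrier is the second item. The level is ωB97M-V/def2-TZVP//B3LYP-D3(BJ)/def2-SVP in the gas phase and the energies are given in enthalpy, unless something else is named; a barrier is counted from the minimum at the reactant end of the path. The effect of the surroundings can be stated ahead of the height itself. Going from the gas phase to the SMD (solvation model based on density) continuum model of toluene at B3LYP-D3(BJ)/def2-SVP, in electronic energy, lowers the barrier, counted from the reactant at its lowest located minimum, by 1.4 kcal/mol. Going from the gas phase to the SMD (solvation model based on density) continuum model of acetonitrile at B3LYP-D3(BJ)/def2-SVP, in electronic energy, lowers the barrier, counted from the reactant at its lowest located minimum, by 2.2 kcal/mol. For the height, the same three stationary structures serve for every method. With the saddle point and the minima on both sides kept as optimised at B3LYP-D3(BJ)/def2-SVP, the barrier in enthalpy above the minimum at the reactant end of the path in the gas phase comes to 19.5 kcal/mol at B3LYP-D3(BJ)/def2-SVP, 17.4 kcal/mol at B3LYP/6-31G(d), 16.8 kcal/mol at B3LYP-D3(BJ)/6-31G(d), 19.7 kcal/mol at PBE0-D3(BJ)/def2-SVP and 19.0 kcal/mol at ωB97M-V/def2-TZVP. The blind forecast of 21.0 kcal/mol for the barrier in enthalpy above the minimum at the reactant end of the path at ωB97M-V/def2-TZVP//B3LYP-D3(BJ)/def2-SVP in the gas phase was 2.0 kcal/mol too high, which counts as a hit. The step as a whole, from open azide to fused ring, has a reaction energy in enthalpy between the minima at the two ends of the path at ωB97M-V/def2-TZVP//B3LYP-D3(BJ)/def2-SVP in the gas phase that comes to -3.7 kcal/mol.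

The third item is the place of the saddle point on the path. By bond order is meant the Wiberg bond order in the IAO basis, by charge the IAO charge, at B3LYP-D3(BJ)/def2-SVP. The two atoms of the new bond can be followed from the start of the path to the saddle point. N4 has -0.32 e on N4 at the reactant end of the path, then -0.18 e on N4 at the transition state. N1 has -0.13 e on N1 at the reactant end of the path, then -0.07 e on N1 at the transition state. Along the azide chain, the saddle point has a C7-N8 bond order of 1.18 and an N3-N1 bond order of 2.09. The new bond itself shows an N4-N1 bond order of 0.45. In terms of progress, N4-N1 has made 37% of its change in bond order. The blind forecast that the transition state would be central does not hold: the transition state is early.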